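The forecaster could see the structures and the two bonds that break, and it had no number from the calculation. The reaction as drawn is `N#C[C:8]1=[C:9](C(F)(F)F)[C@@H:2]2O[C@H:4]1[CH:5]=[CH:6]2>>N#C[c:8]1[c:9](C(F)(F)F)[cH:2]o[cH:4]1.[CH:6]#[CH:5]`. As drawn, from left to right, this step is a retro-Diels-Alder loss of an alkyne from a 7-oxanorbornadiene to a furan. In the reactant, the oxygen bridges C2 and C4. C2 is further bonded to C9 and C6, and C4 to C8 and C5. C8 bears the cyano group and C9 the trifluoromethyl group, and C5 and C6 each carry one hydrogen. When C2-C6 and C4-C5 break, C5 and C6 leave as the alkyne `[CH:6]#[CH:5]`. The oxygen, C2, C4, C8 and C9 remain as the five-membered ring of the furan `N#C[c:8]1[cH:4]o[cH:2][c:9]1C(F)(F)F`. In the drawn furan, C9-C8 drops to a single bond, while C2-C9 and C8-C4 gain double-bond character. C5-C6 rises to a triple bond in the departing alkyne.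

The forecaster reasoned that forming the furan and releasing a small molecule should make the step strongly downhill in free energy, since two particles would emerge from one. It thought the cyano and trifluoromethyl groups too remote from the breaking bonds to perturb the barrier much. The forecaster judged that the barrier would lie well below that of the forward addition. The forecaster pictured both breaking bonds stretched to lengths close to each other at the transition state. The forecaster reasoned that the two different groups on C8 and C9 should leave a small asymmetry between those bonds. The bond nearer the cyano group should lag very slightly. The forecaster concluded that a strongly exergonic step should have a transition state resembling the reactant, and that this transition state would be early.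

Energies are given in free energy (harmonic, 1 atm) at ωB97M-V/def2-TZVP//B3LYP-D3(BJ)/def2-SVP in the gas phase, unless something else is named, and a barrier is counted from the minimum at the reactant end of the path. The charges are IAO charges and the bond orders are of Wiberg's kind, in the IAO basis, at B3LYP-D3(BJ)/def2-SVP. The calculation arrives at a barrier in free energy (harmonic, 1 atm) above the minimum at the reactant end of the path at ωB97M-V/def2-TZVP//B3LYP-D3(BJ)/def2-SVP in the gas phase that comes to 38.3 kcal/mol. The blind forecast of 28.0 kcal/mol for the barrier in free energy (harmonic, 1 atm) above the minimum at the reactant end of the path at ωB97M-V/def2-TZVP//B3LYP-D3(BJ)/def2-SVP in the gas phase was 10.3 kcal/mol too low. For the step as a whole, the computed value is a 6.5 kcal/mol reaction energy in free energy (harmonic, 1 atm) between the minima at the two ends of the path at ωB97M-V/def2-TZVP//B3LYP-D3(BJ)/def2-SVP in the gas phase. At this level and between these minima the step is uphill, so the forecast that it would be strongly downhill does not hold. On the same basis, the barrier lies above that of the forward addition, not well below it as forecast.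

The path has a single stage, and it passes through a saddle point with a single imaginary frequency of 567i cm-1. One of the bonds that break starts from a C2-C6 distance of 1.55 Å at the reactant end of the path and stands at a C2-C6 distance of 2.19 Å at the transition state. The forecast of 2.12 Å for C2-C6 was 0.07 Å too short, which counts as a hit. Its partner on the other side of the bicycle starts from a C4-C5 distance of 1.55 Å at the reactant end of the path and stands at a C4-C5 distance of 2.11 Å at the transition state. The forecast of 2.10 Å for C4-C5 was 0.01 Å too short, which counts as a hit. Set side by side, C4-C5 at the transition state, 2.11 Å, is shorter than C2-C6, 2.19 Å. In the motion across the saddle point, of the stretching of the two breaking bonds in the imaginary mode, C2-C6 makes up 47%, and of the stretching of the two breaking bonds in the imaginary mode, C4-C5 makes up 53%.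

The electron count on the atoms comes next. C5 carries -0.15 e on C5 at the reactant end of the path and -0.20 e on C5 at the transition state. C6 carries -0.15 e on C6 at the reactant end of the path and -0.20 e on C6 at the transition state. On the bridgehead side, C2 carries 0.08 e on C2 at the reactant end of the path and 0.06 e on C2 at the transition state, and C4 carries 0.09 e on C4 at the reactant end of the path and 0.08 e on C4 at the transition state.

The bonds themselves remain. The bond order of C2-C6 at the transition state, 0.37, and that of C4-C5, 0.41, are about the same. Within the ring of the emerging furan, the optimised saddle point has a bond order of 1.30 for C2-C9 at the transition state, a bond order of 1.24 for C8-C4 and a bond order of 1.42 for C9-C8. The departing two-carbon unit has a bond order of 2.49 for C5-C6. C2-C6 has made 62% of its change in bond order, and C4-C5 has made 58% of its change in bond order. The pair of breaking bonds has a synchronicity of 0.97 at the transition state, and the two breaking bonds have made 60% of their change in bond order on average at the transition state. On the position of the saddle point along the path, the blind forecast that the transition state would be early does not hold: the saddle point is central.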